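Student: How does `N[N@@H+]1[C-]=C1` open up to `C#CNN`, and where along the way does the energy peak?

Tutor: Let us begin with what the drawing tells us, using the labelled version, `N[N@@H+:6]1[C-:3]=[CH:4]1>>N[NH:6][C:3]#[CH:4]`. The reactant is a ring of three atoms: the nitrogen N6 and the two carbons C3 and C4. N6 carries a formal positive charge, one hydrogen, and an amino group that stands outside the ring. C3 carries a formal negative charge and has no hydrogen. C4 has one hydrogen and is drawn with a double bond to C3. In the product the amino group is still on N6, N6 still holds its hydrogen and is still bonded to C3, and both formal charges are gone. The ring is gone too: C4 is now a terminal carbon with its one hydrogen.

What has to happen, then? The bond N6-C4 breaks. The bond C3-C4, drawn double in the ring, rises to a triple bond. No atom wanders from one place to another, and all three reacting atoms belong to the ring that opens.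

That leaves questions the drawing does not settle. How long is N6-C4 at the reactant end of the path and at the product end? How high is the top of the path, and where does it lie? Do the bonds change in one go or in separate phases?

To follow a bond we need a yardstick: the bond orders are of Wiberg's kind, in the IAO basis. For the energies we need a convention as well: the level is B3LYP-D3(BJ)/def2-SVP in the gas phase and the energies are given in electronic energy, unless something else is named; a barrier is counted from the minimum at the reactant end of the path.

Now walk the path and keep your eye on the ring bond between N6 and C4. Near the reactant end, at 1% of the stretch of the path in which the bonds change the electronic energy at B3LYP-D3(BJ)/def2-SVP in the gas phase is 2.6 kcal/mol above the minimum at the reactant end of the path, with N6-C4 at 1.51 Å (bond order 0.88).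

Next, look for the place where this bond stands midway between what it was and what it becomes. In the calculation, N6-C4 reaches half of its change at 57% of the stretch of the path in which the bonds change.

Where is the top of the path? On the same scale, the transition state lies at 64% of that stretch. Read by the bonds themselves, judged by how far the bond changes have come, the transition state is central.

As for the phases, along the path the bonds change in one stage.

Then go on to the product end of the stretch and look at the same pair of atoms again. There, at 99% of the stretch of the path in which the bonds change the electronic energy at B3LYP-D3(BJ)/def2-SVP in the gas phase is 22.1 kcal/mol above the minimum at the reactant end of the path, with N6-C4 at 2.20 Å (bond order 0.19).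

What remains is the height of the top itself. The path has a barrier of 29.2 kcal/mol in electronic energy above the minimum at the reactant end of the path at B3LYP-D3(BJ)/def2-SVP in the gas phase. A second energy on the same geometries yields a barrier of 30.2 kcal/mol in electronic energy above the minimum at the reactant end of the path at ωB97M-V/def2-TZVP//B3LYP-D3(BJ)/def2-SVP in the gas phase.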